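`C[N-:4][N+:7]#[C:1]c1ccc(F)cc1.Br[C:2]#[CH:3]`

Look at the bonds that have to be made: C1-C2 forms and N4-C3 forms, and as drawn none is broken outright. Here is the step with its labels: `C[N-:4][N+:7]#[C:1]c1ccc(F)cc1.Br[C:2]#[CH:3]>>C[n:4]1[n:7][c:1](-c2ccc(F)cc2)[c:2](Br)[cH:3]1`. One molecule, `C[N-:4][N+:7]#[C:1]c1ccc(F)cc1`, carries C1, N7 and N4 in a row, with a fluorophenyl ring on C1 and a methyl group on N4. The other, `Br[C:2]#[CH:3]`, is a bromoalkyne, with the bromine on C2 and a hydrogen on C3. What do you get when the two ends of the three-atom chain join the two alkyne carbons? A five-membered ring, `Cn1cc(Br)c(-c2ccc(F)cc2)n1`, in which the bromine stands next to the carbon that bears the aryl group.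

The saddle point and the minima on both sides of it were optimised at B3LYP-D3(BJ)/def2-SVP in the gas phase. Every other level you meet below is a single point on those geometries. Two things are open. How high is the barrier? And how far does the answer depend on the level at which you ask?

You need a convention to start with: barriers are counted from the separated molecules; unless something else is named they are given in electronic energy, in the gas phase, at B3LYP-D3(BJ)/def2-SVP.

Take the shifts now, one level after another. Keep the method and exchange only the basis set: in electronic energy in the gas phase, the change from B3LYP-D3(BJ)/def2-SVP to B3LYP-D3(BJ)/6-31G(d)//B3LYP-D3(BJ)/def2-SVP lowers the barrier, counted from the separated molecules, by 1.2 kcal/mol. What happens with another method on that same basis set? In electronic energy in the gas phase, the change from B3LYP-D3(BJ)/def2-SVP to M06-2X/6-31G(d)//B3LYP-D3(BJ)/def2-SVP raises the barrier, counted from the separated molecules, by 1.8 kcal/mol. With the triple-zeta basis set, in electronic energy in the gas phase, the change from B3LYP-D3(BJ)/def2-SVP to M06-2X/def2-TZVP//B3LYP-D3(BJ)/def2-SVP raises the barrier, counted from the separated molecules, by 4.7 kcal/mol. Now return to the basis set of the geometries and go through the two remaining methods. For one of them, in electronic energy in the gas phase, the change from B3LYP-D3(BJ)/def2-SVP to PBE0-D3(BJ)/def2-SVP//B3LYP-D3(BJ)/def2-SVP moves the barrier, counted from the separated molecules, by 0.2 kcal/mol, which counts as about the same. For the other, in electronic energy in the gas phase, the change from B3LYP-D3(BJ)/def2-SVP to ωB97X-D/def2-SVP//B3LYP-D3(BJ)/def2-SVP raises the barrier, counted from the separated molecules, by 3.0 kcal/mol.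

Now you can set the barriers themselves side by side, in the order you have just walked through. Keep in mind what each number is: a barrier of this one step, at one named level. As for the heights, on the geometries optimised at B3LYP-D3(BJ)/def2-SVP, the saddle point's and those of the minima on both sides, the barrier in electronic energy above the separated molecules in the gas phase comes to 4.3 kcal/mol at B3LYP-D3(BJ)/def2-SVP, 3.1 kcal/mol at B3LYP-D3(BJ)/6-31G(d), 6.2 kcal/mol at M06-2X/6-31G(d), 9.0 kcal/mol at M06-2X/def2-TZVP, 4.1 kcal/mol at PBE0-D3(BJ)/def2-SVP and 7.4 kcal/mol at ωB97X-D/def2-SVP.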